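The forecaster in this case was shown the drawn structures and the bonds that change, together with the level and the medium, and it was shown no number of the calculation. The step as drawn is `O=[C:10]1[C@H:8]2[CH:3]=[CH:1][C@@:4](c3ccccc3)([O:2]1)[C:11](Cl)=[CH:5]2>>O=[C:10]=[O:2].Cl[c:11]1[c:4](-c2ccccc2)[cH:1][cH:3][cH:8][cH:5]1`. As drawn, from left to right, this step is a retro-Diels-Alder loss of carbon dioxide from the bicyclic adduct of a 2-pyrone and an alkyne.

In the reactant, a lactone bridge made of C10 and O2 spans the carbon ring and joins C8 to C4. C4 bears the phenyl group, and its neighbour C11 bears the chlorine. C3-C1 and C5-C11 are drawn double. Two bonds break, C8-C10 and C4-O2. The bridge leaves as carbon dioxide, and the chlorine and the phenyl group end up on neighbouring atoms of a benzene ring.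

The forecaster reasoned that cleavage at quaternary C4 would be stabilised by the phenyl group and the neighbouring alkene. It expected C4-O2 to be the more advanced of the two bonds. The forecaster judged C8-C10 to be the stronger bond, and it expected that bond to stay nearer its starting length. The forecaster concluded that the carbon-oxygen distance should exceed the carbon-carbon distance at the saddle point. For the barrier, the forecaster assumed a base value for gas-phase fragmentations of bicyclic lactones. It reasoned that the ring conjugation developing at the saddle point and the chloro and phenyl substituents should bring the barrier below that base value. The forecaster pictured both bonds as stretched at the saddle point, with the ring short of its final form and the leaving fragment still bent. It concluded that the transition state would be central.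

The calculated path comes next. Its saddle point has a single imaginary frequency of 491i cm-1, and the path has a single stage. For the energies, the level is B3LYP-D3(BJ)/def2-SVP in the gas phase and the energies are given in free energy (low modes after Grimme, 1 atm), unless something else is named; a barrier is counted from the reactant at its lowest located minimum. The climb comes out as a 10.9 kcal/mol barrier in free energy (low modes after Grimme, 1 atm) above the reactant at its lowest located minimum at B3LYP-D3(BJ)/def2-SVP in the gas phase. The blind forecast of 26.0 kcal/mol for the barrier in free energy (low modes after Grimme, 1 atm) above the reactant at its lowest located minimum at B3LYP-D3(BJ)/def2-SVP in the gas phase was 15.1 kcal/mol too high. For the step as a whole, the calculation arrives at a reaction energy of -63.2 kcal/mol in free energy (low modes after Grimme, 1 atm) between the separate, relaxed molecules of the two sides at B3LYP-D3(BJ)/def2-SVP in the gas phase.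

The geometry is the next question. The path starts with C8-C10 measuring 1.55 Å at the reactant end of the path and arrives at C8-C10 measuring 1.70 Å at the transition state. The forecast of 2.05 Å for C8-C10 was 0.35 Å too long. The other bridge bond shows C4-O2 measuring 1.47 Å at the reactant end of the path and then C4-O2 measuring 1.93 Å at the transition state. The forecast of 2.30 Å for C4-O2 was 0.37 Å too long.

For the bonding at the saddle point, by bond order is meant the Wiberg bond order in the IAO basis, by charge the IAO charge. The two breaking bonds have C8-C10 with a bond order of 0.70 at the transition state and C4-O2 with a bond order of 0.45. The carbon ring has C3-C1 with a bond order of 1.74 and C5-C11 with a bond order of 1.71, the two bonds drawn double in the reactant. C8 shows C8-C3 with a bond order of 1.08 at the transition state and C8-C5 with a bond order of 1.07. C4 has C1-C4 with a bond order of 1.13 and C4-C11 with a bond order of 1.09. The leaving fragment has O2-C10 with a bond order of 1.36. Its oxygen goes from O2 with a charge of -0.34 e at the reactant end of the path to O2 with a charge of -0.42 e at the transition state.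

How far has each bond come? C8-C10 stands at 22% of its change in bond order, and C4-O2 stands at 49% of its change in bond order. The two breaking bonds have made 36% of their change in bond order on average. The saddle point has a synchronicity of 0.63 at the transition state. Of the stretching of the two breaking bonds in the imaginary mode, C4-O2 makes up 61%. The blind forecast that the transition state would be central does not hold: this is an early transition state.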